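The question is what the barrier of the step `C/[C:4]([N:5]=[N+:1]=[N-:8])=[N:9]\C1CCCC1>>C[c:4]1[n:5][n:1][n:8][n:9]1C1CCCC1` comes to in each kind of energy and at each level of theory. One bond has to be made, N9-N8, and none has to be broken, while C4-N5, N9-C4, N5-N1 and N1-N8 remain as links whose orders change. In the reactant, C4 carries the methyl group, the chain N5, N1, N8 and a double bond to N9, and N9 carries the cyclopentyl ring. Joining N8 to N9 closes the chain back onto the atom next to C4. The product has a five-membered ring of four nitrogen atoms and one carbon atom, with the methyl group on the carbon and the cyclopentyl ring on a nitrogen. The step drawn here, read from left to right, is an azide-tetrazole ring closure.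

How high is the saddle point above the reactant? How far does that figure move from one kind of energy to the next, and from one level to another?

Unless something else is named, an energy here is an electronic energy at ωB97M-V/def2-TZVP on geometries from B3LYP-D3(BJ)/def2-SVP in the gas phase, and a barrier is counted from the reactant at its lowest located minimum. On this footing the calculation finds a barrier in electronic energy above the reactant at its lowest located minimum at ωB97M-V/def2-TZVP//B3LYP-D3(BJ)/def2-SVP in the gas phase that comes to 13.4 kcal/mol. The next kind of energy brings in the zero-point energy, and the computed path then has a barrier in electronic energy with zero-point energy above the reactant at its lowest located minimum at ωB97M-V/def2-TZVP//B3LYP-D3(BJ)/def2-SVP in the gas phase that comes to 13.0 kcal/mol. For the enthalpy, the same saddle point carries a barrier in enthalpy above the reactant at its lowest located minimum at ωB97M-V/def2-TZVP//B3LYP-D3(BJ)/def2-SVP in the gas phase that comes to 12.4 kcal/mol. The free energy comes next, with a barrier in free energy (harmonic, 1 atm) above the reactant at its lowest located minimum at ωB97M-V/def2-TZVP//B3LYP-D3(BJ)/def2-SVP in the gas phase that comes to 14.1 kcal/mol.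

The treatment of low modes after Grimme gives each vibration an entropy between that of a harmonic oscillator and that of a free rotor, closer to the rotor the softer the vibration, while zero-point energy and enthalpy stay harmonic. With this treatment the saddle point carries a barrier in free energy (low modes after Grimme, 1 atm) above the reactant at its lowest located minimum at ωB97M-V/def2-TZVP//B3LYP-D3(BJ)/def2-SVP in the gas phase that comes to 13.6 kcal/mol. Last comes the standard state: the harmonic treatment yields a barrier in free energy (harmonic, 1 M) above the reactant at its lowest located minimum at ωB97M-V/def2-TZVP//B3LYP-D3(BJ)/def2-SVP in the gas phase that comes to 14.1 kcal/mol, and the low modes after Grimme yield a barrier in free energy (low modes after Grimme, 1 M) above the reactant at its lowest located minimum at ωB97M-V/def2-TZVP//B3LYP-D3(BJ)/def2-SVP in the gas phase that comes to 13.6 kcal/mol.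

Now the geometries stay as they are and the level of theory changes. The barrier in electronic energy above the reactant at its lowest located minimum in the gas phase, always with the saddle point and the minima on both sides as optimised at B3LYP-D3(BJ)/def2-SVP, comes to 12.8 kcal/mol at B3LYP-D3(BJ)/def2-SVP, 15.0 kcal/mol at M06-2X/6-311+G(d,p), 13.4 kcal/mol at PBE0-D3(BJ)/def2-SVP, 14.7 kcal/mol at ωB97X-D/def2-TZVP and 13.4 kcal/mol at ωB97M-V/def2-TZVP. Each of these levels can then be set against the one that made the geometries. Taking them in turn, in electronic energy in the gas phase, the change from B3LYP-D3(BJ)/def2-SVP to M06-2X/6-311+G(d,p)//B3LYP-D3(BJ)/def2-SVP raises the barrier, counted from the reactant at its lowest located minimum, by 2.2 kcal/mol. Next, in electronic energy in the gas phase, the change from B3LYP-D3(BJ)/def2-SVP to PBE0-D3(BJ)/def2-SVP//B3LYP-D3(BJ)/def2-SVP moves the barrier, counted from the reactant at its lowest located minimum, by 0.6 kcal/mol, which counts as about the same. Then, in electronic energy in the gas phase, the change from B3LYP-D3(BJ)/def2-SVP to ωB97X-D/def2-TZVP//B3LYP-D3(BJ)/def2-SVP raises the barrier, counted from the reactant at its lowest located minimum, by 1.9 kcal/mol.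

Where does the step lead? The closure has a reaction energy in electronic energy between the minima at the two ends of the path at B3LYP-D3(BJ)/def2-SVP in the gas phase that comes to -17.6 kcal/mol. The path also shows a reaction energy in electronic energy between the minima at the two ends of the path at ωB97M-V/def2-TZVP//B3LYP-D3(BJ)/def2-SVP in the gas phase that comes to -23.2 kcal/mol.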